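What did the forecaster have in hand? The two drawn structures, the list of bonds that change, and the question; no geometry of the saddle point and no energy. The reactant is `NC1(N)N[C:3](=O)[NH:1][N:8]1[NH2:7]`, a ring of five atoms in which N8 carries the amino nitrogen N7 outside the ring and N1 sits between N8 and the carbonyl carbon C3. The product is `[H]/[N:1]=[N:8]/C(N)(N)N[C:3](=O)[NH2:7]`, an open chain. Between the two pictures C3-N1 breaks, N7-N8 breaks, and C3-N7 forms; N8-N1, drawn single in the reactant, rises to a double bond in the product. The four reacting atoms C3, N1, N8 and N7 make up a ring of four at the saddle point.

What would have to be known to name a barrier? The forecaster reasoned that two bonds had to be stretched at once, one of them a strong amide-type bond between carbon and nitrogen. It thought the carbonyl carbon a poor target for the migrating nitrogen, because two nitrogen donors already flank it. Against that cost the forecaster reasoned that the new double bond between the nitrogens and the opening of the ring would help. On the lengths, the forecaster expected C3-N1 to be clearly stretched but not severed, since the carbon should let go of N1 only once the new bond to N7 had come a good distance. It expected N7-N8 to be stretched by a smaller amount, arguing that the growing double bond would assist that cleavage only once the ring was partly open. The forecaster judged bond making and bond breaking to be roughly in balance, and it guessed a central transition state.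

Now the geometry. How long are the three bonds at the saddle point? The calculation gives lengths of 1.66 Å for C3-N1 and 1.91 Å for N7-N8 and 1.81 Å for C3-N7 at the transition state. Lengths alone do not say how much bonding is left, and for that a definition is needed: by bond order is meant the Wiberg bond order in the IAO basis, by charge the IAO charge, at B3LYP-D3(BJ)/def2-SVP on the data set's geometries. For the two breaking bonds, the bond order of C3-N1 at the transition state, 0.65, is larger than that of N7-N8, 0.57. The forming bond shows a C3-N7 bond order of 0.54 at the transition state, and the bond between the two ring nitrogens shows an N8-N1 bond order of 1.36. How far has each bond come? On the two breaking bonds: C3-N1 has made 39% of its change in bond order, and N7-N8 has made 44% of its change in bond order. On the forming one: C3-N7 has made 46% of its change in bond order. As an average, the three forming and breaking bonds have made 43% of their change in bond order on average. The calculation also finds that at the transition state, N7-N8 and C3-N1 are about equally far along, and that at the transition state, C3-N7 and N7-N8 are about equally far along. Where does the charge sit? The carbonyl carbon and the migrating nitrogen carry a charge of 0.49 e on C3 at the transition state and a charge of -0.49 e on N7.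

How high is the saddle point? Before any energy, the convention: the level is B3LYP-D3/TZVP in the gas phase and the energies are given in electronic energy, unless something else is named; a barrier is counted from the reactant as the data set optimised it on its own. Bond orders and charges are ours, at B3LYP-D3(BJ)/def2-SVP on the geometries of the RGD1 data set; the energies are that set's own, at B3LYP-D3/TZVP; the set assigned the saddle point to this reaction with a trained classifier, and it reports no path followed from it at a DFT level. The data set lists this step in the opposite direction: the side told here as the reactant is the one that it lists as the product, and the barrier told here is counted from the data set's own energies of the saddle point and of that side. The calculation gives a barrier of 59.6 kcal/mol in electronic energy at B3LYP-D3/TZVP in the gas phase (above the reactant as the data set optimised it on its own). What lies on the other side? The calculation gives a -13.3 kcal/mol reaction energy in electronic energy at B3LYP-D3/TZVP in the gas phase (between the molecules of the two sides, each as the data set optimised it on its own). The way back carries a reverse barrier of 72.9 kcal/mol in electronic energy at B3LYP-D3/TZVP in the gas phase (above the product as the data set optimised it on its own).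

What remains is to set each item against its number. On the barrier: the blind forecast of 45.0 kcal/mol for the barrier in electronic energy at B3LYP-D3/TZVP in the gas phase (above the reactant as the data set optimised it on its own) came out 14.6 kcal/mol too low. On the bond from the carbonyl carbon to the ring nitrogen: the blind forecast of 2.00 Å for C3-N1 at the transition state came out 0.34 Å too long. On the bond between the two nitrogens: the forecast of 1.75 Å for N7-N8 came out 0.16 Å too short. On the position of the saddle point: the blind forecast that the transition state would be central holds: the transition state is central.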